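Question: which bonds change when the azide group of this fluorinated pyridine closes onto the ring nitrogen, how high is the barrier, and where along the path does the transition state lie?

The reaction as drawn is `Fc1ccc[c:2]([N:3]=[N+:5]=[N-:8])[n:7]1>>Fc1ccc[c:2]2[n:3][n:5][n:8][n:7]12`. As drawn, from left to right, this step is an azide-tetrazole ring closure.

Start with the reactant, `Fc1ccc[c:2]([N:3]=[N+:5]=[N-:8])[n:7]1`. It is a pyridine ring with two substituents. The azide group, the chain N3, N5, N8, sits on C2. The ring nitrogen N7 is a direct neighbour of C2, so the azide group stands on a carbon next to the ring nitrogen. The fluorine sits on the other carbon next to N7, which puts an azide-bearing carbon and a fluorine-bearing carbon on the two sides of the ring nitrogen. As drawn, N5 carries a formal positive charge and N8 a formal negative charge. Both links inside the chain are drawn as double bonds, and the link from N3 to C2 as a single bond.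

Now the other side of the arrow, `Fc1ccc[c:2]2[n:3][n:5][n:8][n:7]12`. The end of the chain, N8, is bonded to N7 here, and the new bond N7-N8 closes a ring made up of C2, N3, N5, N8 and N7. The product as drawn is a five-membered ring fused to a six-membered ring, and the two rings share one bond. The formal charges of the azide group are gone from the drawing. The fluorine stays on its carbon. So one bond forms, N7-N8, and no bond breaks.

Charges are IAO charges and bond orders are Wiberg bond orders in the IAO basis. Further bonds stay bonds on both sides of the arrow and change in order: in the product's Kekulé form C2-N3 becomes double and N3-N5 and C2-N7 become single, while N5-N8 stays double and changes only in its computed order.

That leaves the path itself. How high does it climb? Where on it does the transition state stand, and how far has N7-N8 come there? In how many stages do the bonds change?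

Barriers are counted from the minimum at the reactant end of the path; unless something else is named they are given in electronic energy, in the gas phase, at B3LYP-D3(BJ)/def2-SVP. Along the path, the pair to look at is N7 and N8, the two atoms that the drawing joins. 3% into the stretch of the path in which the bonds change, the electronic energy at B3LYP-D3(BJ)/def2-SVP in the gas phase stands at 16.0 kcal/mol above the minimum at the reactant end of the path; N7-N8 is 2.40 Å long (bond order 0.09).

Next, look for the top of the path and ask what the same two atoms are doing there. The transition state lies at 55% of the stretch of the path in which the bonds change. 55% into the stretch of the path in which the bonds change, the electronic energy at B3LYP-D3(BJ)/def2-SVP in the gas phase stands at 24.7 kcal/mol above the minimum at the reactant end of the path; N7-N8 is 1.88 Å long (bond order 0.51). For the climb to this point the calculation gives a barrier of 24.7 kcal/mol in electronic energy above the minimum at the reactant end of the path at B3LYP-D3(BJ)/def2-SVP in the gas phase, and next to it a barrier of 23.5 kcal/mol in electronic energy above the minimum at the reactant end of the path at ωB97M-V/def2-TZVP//B3LYP-D3(BJ)/def2-SVP in the gas phase.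

What kind of transition state is this? Judged by how far the bond changes have come, the transition state is central. The new bond can also be followed on its own along the same stretch. N7-N8 reaches half of its change at 61% of the stretch of the path in which the bonds change. And in how many stages does all this happen? Along the path the bonds change in one stage.

Past the top, look again at the new bond between the two atoms. 98% into the stretch of the path in which the bonds change, the electronic energy at B3LYP-D3(BJ)/def2-SVP in the gas phase stands at 14.2 kcal/mol above the minimum at the reactant end of the path; N7-N8 is 1.43 Å long (bond order 1.08). At 98% of that stretch the path is not yet at its end: the energy there lies 3.5 kcal/mol above the minimum at the product end of the path. The step comes with a 10.7 kcal/mol reaction energy in electronic energy between the minima at the two ends of the path at B3LYP-D3(BJ)/def2-SVP in the gas phase.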